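Two cyano groups and a dioxolane ring are what the drawing places on or next to the reacting atoms of this step, `N#C[C:5]1=[C:3](C#N)[C@@:7]2(C3OCCO3)[CH:6]=[CH:4][C@@H:10]1[CH2:11][CH2:9]2>>N#C[c:5]1[c:3](C#N)[c:7](C2OCCO2)[cH:6][cH:4][cH:10]1.[CH2:11]=[CH2:9]`. The step drawn here, read from left to right, is a retro-Diels-Alder loss of an alkene from a bicyclooctadiene to an arene. The reactant is a bicyclic diene whose two bridgehead carbons, C7 and C10, are linked by three bridges of two carbons each: C3 and C5, C6 and C4, and the methylene pair C9 and C11. C7 has no hydrogen and carries the dioxolane ring, bound through the ring carbon that stands between the two oxygen atoms, while C10 carries one hydrogen. C3, bonded to C7, and C5, bonded to C10, each bear a cyano group and are joined by a drawn double bond. C6 and C4 are joined by the other drawn double bond, and each carries one hydrogen. Two bonds break, C7-C9 and C10-C11, both of them bonds from a bridgehead to the methylene pair. C9 and C11 leave as ethene, and C11-C9 rises to a double bond. C7, C3, C5, C10, C4 and C6 make up the six-membered ring of the arene. In that ring, C3-C5 and C4-C6, drawn double in the reactant, and C7-C3, C7-C6, C5-C10 and C10-C4, drawn single there, become benzene ring bonds. Nothing was optimised in a solvent model: the gas-phase geometries are kept, and the energy in such a model is computed on them as they are; one level serves throughout, B3LYP-D3(BJ)/def2-SVP, and the energies are electronic; the zero of every barrier is the reactant at its lowest located minimum. This step's barrier is 31.2 kcal/mol in the gas phase and 30.6 kcal/mol in a conductor-like polarizable continuum model of toluene: the change of medium shifts the barrier by -0.6 kcal/mol. Looking at all 158 counted steps of this class, this change of medium moves the barrier by -0.4 kcal/mol in the median; -0.6 kcal/mol to -0.1 kcal/mol covers eight of ten steps; this step belongs to those counted and lies at the lower edge of that span. Where a further step of this class comes in, take 0.4 kcal/mol off the value in the gas phase, and the result estimates that step's barrier in the conductor-like model of toluene; the margin on that is 0.3 kcal/mol, the farthest that the span runs from its median; the margin is as wide as the shift scatters in the class and says nothing of a model's accuracy; at 0.3 kcal/mol the margin is over half of the median's 0.4 kcal/mol: the rule says which way the barrier shifts rather than how far. With this step's own numbers the rule reads 31.2 kcal/mol less 0.4 kcal/mol, or 30.8 kcal/mol, while the conductor-like model of toluene gives 30.6 kcal/mol; the two lie 0.2 kcal/mol apart, inside the margin; with nothing taken off the gap would be 0.6 kcal/mol.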